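A: Start from the structure, `O[CH:1]([OH:5])[CH2:4]C[CH:6]=[O:9]`. C1 carries two hydroxyl groups and one hydrogen, and it is bonded to the methylene carbon C4. One further methylene group separates C4 from the aldehyde carbon C6, which is double-bonded to O9.

B: And the products are `O=CO` and `OC1CC1`. Which bonds must change to get there?

A: C1-C4 breaks, and that releases C1 with its two oxygens. C4-C6 forms, and with the methylene group between them a ring of three carbons closes. The hydrogen H5 changes its oxygen: O5-H5 breaks and O9-H5 forms. C1-O5 rises to a double bond, and C6-O9 drops to a single bond.

B: All in the same step?

A: Yes, one saddle point. There the reacting atoms C1, C4, C6, O9, H5 and O5 form a ring of six atoms.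

B: At which level was that structure found?

A: The saddle point and the minima on both sides were optimised at B3LYP-D3(BJ)/def2-SVP, in the gas phase. Every other level is a single point on those structures.

B: Then the open questions are these. How high is the barrier at the geometry's own level? What does each of the other levels give for it? By how much does the number move from one level to another?

A: One convention before any number: energies are given in electronic energy at B3LYP-D3(BJ)/def2-SVP in the gas phase, unless something else is named, and a barrier is counted from the minimum at the reactant end of the path.

B: Now the barriers, please, one level after another.

A: For this step, keeping the structures of the saddle point and of the minima on both sides as B3LYP-D3(BJ)/def2-SVP gave them, the barrier in electronic energy above the minimum at the reactant end of the path in the gas phase is 62.7 kcal/mol at B3LYP-D3(BJ)/def2-SVP, 63.5 kcal/mol at B3LYP/def2-SVP, 68.1 kcal/mol at M06-2X/def2-TZVP and 69.0 kcal/mol at ωB97M-V/def2-TZVP.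

B: And the reaction energy, between the same minima?

A: At the geometry's own level the calculation gives a reaction energy in electronic energy between the minima at the two ends of the path at B3LYP-D3(BJ)/def2-SVP in the gas phase that comes to 6.1 kcal/mol. Next comes a reaction energy in electronic energy between the minima at the two ends of the path at B3LYP/def2-SVP//B3LYP-D3(BJ)/def2-SVP in the gas phase that comes to 4.8 kcal/mol. The third level yields a reaction energy in electronic energy between the minima at the two ends of the path at M06-2X/def2-TZVP//B3LYP-D3(BJ)/def2-SVP in the gas phase that comes to 7.4 kcal/mol, and the fourth yields a reaction energy in electronic energy between the minima at the two ends of the path at ωB97M-V/def2-TZVP//B3LYP-D3(BJ)/def2-SVP in the gas phase that comes to 8.9 kcal/mol.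

B: Back to the barrier. What are the shifts against the geometry's own level, in that order of levels?

A: For the barrier, set against B3LYP-D3(BJ)/def2-SVP, B3LYP/def2-SVP//B3LYP-D3(BJ)/def2-SVP moves the barrier, counted from the minimum at the reactant end of the path, by 0.8 kcal/mol, which counts as about the same, both in electronic energy in the gas phase. Set against B3LYP-D3(BJ)/def2-SVP, M06-2X/def2-TZVP//B3LYP-D3(BJ)/def2-SVP raises the barrier, counted from the minimum at the reactant end of the path, by 5.4 kcal/mol, both in electronic energy in the gas phase. Set against B3LYP-D3(BJ)/def2-SVP, ωB97M-V/def2-TZVP//B3LYP-D3(BJ)/def2-SVP raises the barrier, counted from the minimum at the reactant end of the path, by 6.3 kcal/mol, both in electronic energy in the gas phase.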